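In `O=[N+]([O-])c1cccc([C@H:9]([CH:1]=[CH2:4])[S:8][C:2]#[N:6])c1>>O=[N+]([O-])c1cccc(/[CH:9]=[CH:1]/[CH2:4][N:6]=[C:2]=[S:8])c1`, C9 is a stereogenic carbon with one hydrogen, and it holds three further groups: a phenyl ring with a nitro group meta to C9, the vinyl group made up of C1 and C4, and the sulfur atom S8. S8 is joined to C2, the carbon of a cyano group whose nitrogen is N6. C1 carries one hydrogen, and C4 is the methylene end of the vinyl group. The reactant is an allylic thiocyanate whose sulfur stands on the benzylic carbon.

The six atoms N6, C2, S8, C9, C1 and C4 make up the ring of the transition state. Across this ring, N6-C4 forms and S8-C9 breaks. In the same step, C2-S8 rises to a double bond, N6-C2 drops from a triple to a double bond, C9-C1 rises to a double bond and C1-C4 drops to a single bond. The product is an allylic isothiocyanate with an (E) alkene: C9 is no longer stereogenic, C4 is a methylene group bearing N6, and S8 is the terminal atom of the isothiocyanate group.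

35 reactions that we have computed ourselves make up a card (a summary in numbers, counted over reactions of one class) of this reaction's class: each is, as drawn, a [3,3]-sigmatropic rearrangement of an allylic cyanate or thiocyanate to an isocyanate or isothiocyanate; without exception they start from an allyl thiocyanate; for each the path counted is the one that forms the new stereogenic double bond in the (E) form. Measured from the minimum at the reactant end of the path, every barrier here is an electronic energy at ωB97M-V/def2-TZVP//B3LYP-D3(BJ)/def2-SVP in the gas phase. Eight of ten barriers of the card lie between 22.5 kcal/mol and 25.4 kcal/mol; the median is 22.8 kcal/mol. On its own members, one left out at a time, the card's estimate errs by 1.0 kcal/mol on the mean and stays within two kcal/mol for 74% of them. Estimated from the other members alone, this reaction's barrier is 22.8 kcal/mol. The calculation on this reaction itself puts the barrier at 22.6 kcal/mol. Held against the range that eight in ten of the card's barriers fill, this barrier lies at its lower edge, within 0.1 kcal/mol of that end. At 0.2 kcal/mol too high, the estimate's miss is smaller than the card's mean error of 1.0 kcal/mol. At the saddle point, N6-C4: between 2.16 Å and 2.25 Å in eight of ten of the card's reactions, 2.24 Å by the card's estimate, 2.25 Å in the calculation; S8-C9: between 2.60 Å and 2.69 Å in eight of ten of the card's reactions, 2.65 Å by the card's estimate, 2.65 Å in the calculation.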